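Which bonds have to be made and broken in `N#Cc1ccc([N:9]=[N+:7]=[N-:2])cc1.C[Se][CH:3]=[CH2:6]>>C[Se][C@@H:3]1[N:9](c2ccc(C#N)cc2)[N:7]=[N:2][CH2:6]1`? Nothing is drawn as breaking outright; N9-C3 is a new bond, N2-C6 is a new bond, C3-C6 drops to a single bond and N9-N7 drops to a single bond. The product carries a ring of five atoms: C3, N9, N7, N2 and C6. As drawn, from left to right, this step is a 1,3-dipolar cycloaddition of an azide to an alkene.

How high is the barrier? A sceptic has to settle something before accepting any figure: which quantity does that word name? What kind of energy is meant, and from which zero is it counted? Here the level is ωB97M-V/def2-TZVP//B3LYP-D3(BJ)/def2-SVP in the gas phase, energies are told in electronic energy and a barrier is measured from the separated molecules, save where something else is named.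

On that footing, the calculation starts from a barrier that comes to 19.2 kcal/mol above the separated molecules, in electronic energy at ωB97M-V/def2-TZVP//B3LYP-D3(BJ)/def2-SVP in the gas phase. What happens once the vibrations receive their zero-point energy? The saddle point then stands at a barrier that comes to 20.1 kcal/mol above the separated molecules, in electronic energy with zero-point energy at ωB97M-V/def2-TZVP//B3LYP-D3(BJ)/def2-SVP in the gas phase.

The enthalpy of activation is the enthalpy of the transition state minus the enthalpy of the starting molecules. For that quantity, the computed value is a barrier that comes to 19.7 kcal/mol above the separated molecules, in enthalpy at ωB97M-V/def2-TZVP//B3LYP-D3(BJ)/def2-SVP in the gas phase. At B3LYP-D3(BJ)/def2-SVP in the gas phase, enthalpy in place of electronic energy moves the barrier, counted from the separated molecules, by 0.5 kcal/mol: the two values count as about the same.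

What does free energy do to the count? With the harmonic treatment, the answer is a barrier that comes to 32.1 kcal/mol above the separated molecules, in free energy (harmonic, 1 atm) at ωB97M-V/def2-TZVP//B3LYP-D3(BJ)/def2-SVP in the gas phase. At B3LYP-D3(BJ)/def2-SVP in the gas phase, free energy (harmonic, 1 atm) in place of electronic energy raises the barrier, counted from the separated molecules, by 12.9 kcal/mol.

Does the handling of the low modes matter? Treated after Grimme, they give a barrier that comes to 33.7 kcal/mol above the separated molecules, in free energy (low modes after Grimme, 1 atm) at ωB97M-V/def2-TZVP//B3LYP-D3(BJ)/def2-SVP in the gas phase.

The standard state still has to be examined. The harmonic treatment at the other standard state gives a barrier that comes to 30.2 kcal/mol above the separated molecules, in free energy (harmonic, 1 M) at ωB97M-V/def2-TZVP//B3LYP-D3(BJ)/def2-SVP in the gas phase. The Grimme treatment at that standard state gives a barrier that comes to 31.8 kcal/mol above the separated molecules, in free energy (low modes after Grimme, 1 M) at ωB97M-V/def2-TZVP//B3LYP-D3(BJ)/def2-SVP in the gas phase.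

One question remains: where does the count begin? From a second zero, the calculation finds a barrier that comes to 24.7 kcal/mol above the complex of the two partners, in electronic energy at ωB97M-V/def2-TZVP//B3LYP-D3(BJ)/def2-SVP in the gas phase. The same zero, in free energy, carries a barrier that comes to 27.3 kcal/mol above the complex of the two partners, in free energy (harmonic, 1 M) at ωB97M-V/def2-TZVP//B3LYP-D3(BJ)/def2-SVP in the gas phase. Counted from the complex of the two partners the barrier in electronic energy at B3LYP-D3(BJ)/def2-SVP in the gas phase is 7.7 kcal/mol higher than counted from the separated molecules. One caution: in a basis of this size each partner borrows the other's basis functions once the two are close, which lowers the complex and the transition state by a few kcal/mol against the separated molecules (basis-set superposition).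

Where does the step lead? The step shows a reaction energy that comes to -26.9 kcal/mol between the minima at the two ends of the path, in electronic energy at ωB97M-V/def2-TZVP//B3LYP-D3(BJ)/def2-SVP in the gas phase. The path shows a reaction energy that comes to -23.0 kcal/mol between the minima at the two ends of the path, in electronic energy at B3LYP-D3(BJ)/def2-SVP in the gas phase.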